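What does this step do, `c1[cH:3][cH:4][c:1]2c(CCCN2c2ncnc3cc(OC)c(cc23)NC(=O)/C=C/CN(C)C)c1.[CH3:2]>>CN(C/C=C/C(=O)Nc1c(cc2ncnc(N3[C:1]4C(=CC=[CH:3][C@@H:4]4[CH3:2])CCC3)c2c1)OC)C`, and how high is its barrier?

Take the first thought of someone who sees only these structures: the forecaster pictured a methyl radical attacking the aromatic ring. The forecaster reasoned that the ring would become a cyclohexadienyl radical, with the unpaired electron spread over C1 and the carbons conjugated with it.

The step is an attack of a small carbon radical at a carbon of a six-membered aromatic ring.

In the drawing, C1 carries the ring nitrogen, and C4 is the ring carbon between C1 and C3. The methyl carbon is C2, and the bond C4-C2 forms. In the product C4 carries the methyl group, and C4-C1 and C3-C4 are drawn as single bonds.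

Now to the height of the barrier. The forecaster reasoned that a reactive, nearly neutral radical should add exothermically. It expected the barrier to come mainly from the cost of disturbing the aromatic ring. The forecaster reasoned from addition to a plain benzene ring. The lone pair of the nitrogen on C1 should stabilize the forming radical, and the alkyl-substituted ring should be a little more electron-rich. Both effects should bring the barrier down slightly. The forecaster also expected that lone pair to be partly committed to the electron-poor quinazoline ring. That ring should also add some repulsion near the attack site. Weak dispersion attraction to the large substrate should offset part of that repulsion and lower the apparent barrier a little.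

Then the forming bond. The forecaster expected an early transition state for an exothermic addition. It reasoned that the bond should remain far longer than in the product. The forecaster judged that related additions should be a guide, and it expected the stabilization here to make the transition state only slightly earlier.

Now the calculated energies. Numbers mean gas-phase electronic energy, measured from the isolated molecules. Geometries and energies were computed with OrbMol v2 (a neural network potential).

For this addition the computation finds a barrier of 7.7 kcal/mol. The blind forecast of 8.0 kcal/mol for the barrier lay 0.3 kcal/mol too high. The whole step comes with a reaction energy that comes to -18.1 kcal/mol between the separated, relaxed molecules of the two sides. The path was traced from one starting conformer.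

Next, the geometry. Around C4, the computation shows C4-C1 at 1.39 Å at the reactant end and a C3-C4 distance of 1.39 Å in the path's first minimum. Beside them stand a C4-C1 distance of 1.41 Å in the transition structure and a C3-C4 distance of 1.41 Å in the transition structure. Then come a C4-C1 distance of 1.50 Å in the path's last minimum and a C3-C4 distance of 1.50 Å at the path's product end.

For the methyl carbon C2, the optimised structures show C4-C2 measuring 1.54 Å at the path's product end. Beside it stands a C4-C2 distance of 2.20 Å at the saddle. The guess of 2.28 Å for C4-C2 came out 0.08 Å too long. The potential aims to copy ωB97M-V with def2-TZVPD. To agree with DFT on similar steps, the energy of the separated reactants was raised by four tenths of a kcal/mol.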